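What catches the eye at once in `C[S@+:6]([CH2-:9])[CH2:3][CH2:2]c1ccc(C#N)cc1>>C[S:6][CH3:9].N#Cc1ccc([CH:2]=[CH2:3])cc1` is C9, a carbon drawn with a negative charge and bonded to the positively charged sulfur S6. The forecaster thought of this carbon as a very strong internal base. The step drawn here, read from left to right, is an alpha',beta elimination of a free sulfonium ylide over five centres, the ylide carbon taking the beta hydrogen, giving an alkene and a sulfide. Read atom by atom, the reactant has a methyl group, C9 and C3 on S6. C3 is joined to C2, and C2 bears H2 and a benzene ring with a cyano group in the para position. One bond forms and two break: H2-C9 forms, H2-C2 breaks and C3-S6 breaks, while C2-C3 rises to a double bond. The products are the sulfide `CSC` and the alkene `C=Cc1ccc(C#N)cc1`.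

The forecaster pictured H2 passing from C2 to C9 through a cyclic arrangement, with C3-S6 breaking in the same motion. The strength of the base should mean that H2 need not move far before C3-S6 begins to loosen. The forecaster expected S6 to release C3 easily once the sulfur stops carrying positive charge, but that condition is mistaken: the charge makes the sulfur a good leaving group and is lost only as C3-S6 breaks. The cyano group was expected to make H2-C2 more acidic, and it should also stabilise negative charge gathering on C2 as H2 departs. Both effects should lower the barrier. A bent path for the hydrogen within the cyclic arrangement should keep the barrier from being trivially small. The forecaster judged that these opposing influences would settle the height of the barrier. The forecaster concluded that the transition state would be central, with H2 midway between the two carbons and C3-S6 partly broken.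

The calculation takes up these points in turn, beginning with the height of the climb. Energies are given in free energy (low modes after Grimme, 1 M) at ωB97M-V/def2-TZVP//B3LYP-D3(BJ)/def2-SVP in the gas phase, unless something else is named, and a barrier is counted from the reactant at its lowest located minimum. The climb comes to a barrier of 13.9 kcal/mol in free energy (low modes after Grimme, 1 M) above the reactant at its lowest located minimum at ωB97M-V/def2-TZVP//B3LYP-D3(BJ)/def2-SVP in the gas phase. The blind forecast of 22.0 kcal/mol for the barrier in free energy (low modes after Grimme, 1 M) above the reactant at its lowest located minimum at ωB97M-V/def2-TZVP//B3LYP-D3(BJ)/def2-SVP in the gas phase came out 8.1 kcal/mol too high. For the step as a whole, the calculation has a reaction energy in free energy (low modes after Grimme, 1 M) between the separate, relaxed molecules of the two sides at ωB97M-V/def2-TZVP//B3LYP-D3(BJ)/def2-SVP in the gas phase that comes to -40.1 kcal/mol.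

Where does the hydrogen stand at the saddle point? Its old bond begins the path with H2-C2 measuring 1.10 Å at the reactant end of the path. The optimised saddle point has H2-C2 measuring 1.25 Å at the transition state. The forecast of 1.35 Å for H2-C2 came out 0.10 Å too long, which counts as a hit. On the receiving side, the path ends with H2-C9 measuring 1.10 Å at the product end of the path. Back at the saddle point, the structure has H2-C9 measuring 1.65 Å at the transition state. The forecast of 1.40 Å for H2-C9 came out 0.25 Å too short. H2-C2 at the transition state, 1.25 Å, is shorter than H2-C9, 1.65 Å.

The link to sulfur comes next, with C3-S6 measuring 1.86 Å at the reactant end of the path and then C3-S6 measuring 2.20 Å at the transition state. The four atoms from H2 to S6 define an angle H2-C2-C3-S6 of -9° at the transition state.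

How far have the bonds come at this point? Bond orders are Wiberg bond orders in the IAO basis and charges are IAO charges, at B3LYP-D3(BJ)/def2-SVP. The saddle point carries H2-C2 with a bond order of 0.62 at the transition state, H2-C9 with a bond order of 0.31 and C3-S6 with a bond order of 0.53. Beside these stands C2-C3 with a bond order of 1.20. The bond order of H2-C2 at the transition state, 0.62, is larger than that of C3-S6, 0.53. In terms of progress, H2-C9 has made 31% of its change in bond order at the transition state. For the bond that H2 leaves, H2-C2 has made 33% of its change in bond order. At the transition state, H2-C2 and H2-C9 are about equally far along. On the sulfur side, C3-S6 has made 38% of its change in bond order at the transition state. On average the three forming and breaking bonds stand at 34% of their change in bond order, and the three bonds share a synchronicity of 0.94 at the transition state. The blind forecast that the transition state would be central does not hold: the transition state is early.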